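`C[C:7]1(C)[CH:1]=[CH:5][CH:3]=[C:2](F)[S:4]1`

Two methyl groups sit on C7, the saturated ring carbon bonded to sulfur S4, and a fluorine sits on C2, the other ring neighbour of S4. The drawn ring has six atoms. C1, C5 and C3 each carry one hydrogen. The step is `C[C:7]1(C)[CH:1]=[CH:5][CH:3]=[C:2](F)[S:4]1>>C[C:7](C)=[CH:1]/[CH:5]=[CH:3]\[C:2](F)=[S:4]`. The step drawn here, read from left to right, is a six-electron ring opening of a 2H-thiopyran, in which the bond from sulfur to the saturated ring carbon breaks, to an open-chain thiocarbonyl compound with a cis middle double bond. In the drawn structures, S4-C7 breaks, S4-C2 rises to a double bond, C7-C1 rises to a double bond, C5-C3 rises to a double bond, and C1-C5 and C3-C2 drop to single bonds.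

From these structures one would expect the two methyl groups to stabilise the new double bond at C7-C1 and to weaken the breaking bond, and both effects should lower the barrier. The fluorine on C2 should stabilise the new thiocarbonyl unit somewhat. The forecaster argued that sulfur would form poor pi bonds and that the trade at S4 would cost energy even with one more conjugated double bond in the open chain. Loss of the six-membered ring was also expected to add to the cost. The forecaster reasoned that the barrier would also carry the poor thiocarbonyl character developing at C2 and S4. The forecaster concluded that the open chain would lie above the ring.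

Here the level is ωB97M-V/def2-TZVP//B3LYP-D3(BJ)/def2-SVP in the gas phase, energies are told in electronic energy and a barrier is measured from the reactant at its lowest located minimum, save where something else is named. The ring opening faces a 26.6 kcal/mol barrier at ωB97M-V/def2-TZVP//B3LYP-D3(BJ)/def2-SVP in the gas phase, in electronic energy, above the reactant at its lowest located minimum. The blind forecast of 29.0 kcal/mol for the barrier in electronic energy above the reactant at its lowest located minimum at ωB97M-V/def2-TZVP//B3LYP-D3(BJ)/def2-SVP in the gas phase lies 2.4 kcal/mol over the calculated value. A second starting point of the count yields a 26.6 kcal/mol barrier at ωB97M-V/def2-TZVP//B3LYP-D3(BJ)/def2-SVP in the gas phase, in electronic energy, above the minimum at the reactant end of the path. Other levels enter next: on the geometries optimised at B3LYP-D3(BJ)/def2-SVP, the saddle point's and those of the minima on both sides, the barrier in electronic energy above the reactant at its lowest located minimum in the gas phase comes to 18.7 kcal/mol at B3LYP-D3(BJ)/def2-SVP, 24.5 kcal/mol at M06-2X/6-311+G(d,p), 25.6 kcal/mol at M06-2X/def2-TZVP and 26.6 kcal/mol at ωB97M-V/def2-TZVP. Each shift starts from the level of the geometry. Going from B3LYP-D3(BJ)/def2-SVP to M06-2X/6-311+G(d,p)//B3LYP-D3(BJ)/def2-SVP, in electronic energy in the gas phase, raises the barrier, counted from the reactant at its lowest located minimum, by 5.8 kcal/mol. Going from B3LYP-D3(BJ)/def2-SVP to M06-2X/def2-TZVP//B3LYP-D3(BJ)/def2-SVP, in electronic energy in the gas phase, raises the barrier, counted from the reactant at its lowest located minimum, by 6.9 kcal/mol.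

The step leads to the open-chain thiocarbonyl compound. The path shows a 13.7 kcal/mol reaction energy at ωB97M-V/def2-TZVP//B3LYP-D3(BJ)/def2-SVP in the gas phase, in electronic energy, between the minima at the two ends of the path. The geometry's own level gives an 8.3 kcal/mol reaction energy at B3LYP-D3(BJ)/def2-SVP in the gas phase, in electronic energy, between the minima at the two ends of the path. The two species have a 9.4 kcal/mol reaction energy at ωB97M-V/def2-TZVP//B3LYP-D3(BJ)/def2-SVP in the gas phase, in electronic energy, between the reactant and the product, each at its lowest located minimum. The blind forecast of 9.0 kcal/mol for the reaction energy in electronic energy between the reactant and the product, each at its lowest located minimum at ωB97M-V/def2-TZVP//B3LYP-D3(BJ)/def2-SVP in the gas phase lies 0.4 kcal/mol under the calculated value and counts as a hit.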